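I begin with the drawing, and I write the step out: `C[C:1]#[N+:6][S-:2].O=S(=O)(c1ccc(Cl)cc1)[C:4]#[N:7]>>C[c:1]1[n:6][s:2][c:4](S(=O)(=O)c2ccc(Cl)cc2)[n:7]1`. On the left, C1 carries a methyl group and nothing else beyond its link to N6. N6 carries the formal positive charge, and S2, the end atom of the chain, carries the formal negative charge and no substituent. On the other molecule, C4 sits directly on the sulfonyl group, and that group carries the chlorophenyl ring. N7 is the bare end of the cyano group. Partner A is `C[C:1]#[N+:6][S-:2]`, which bears C1, S2 and N6, and partner B is `[N:7]#[C:4]S(=O)(=O)c1ccc(Cl)cc1`, which bears C4 and N7. The step drawn here, read from left to right, is a 1,3-dipolar cycloaddition of a nitrile sulfide to a cyano group.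

Now the bonds. C1-N7 must form. S2-C4 must form. The product is drawn with a five-membered ring. C1-N6 and N7-C4 are both drawn triple on the left. Neither is triple in the product.

That leaves me with open questions. How long are the two new contacts at the saddle point? How far has each bond come? Which partner gives up electrons? How high is the climb? Where does the step end?

I take the geometry next. The saddle point has C1-N7 at 2.38 Å and S2-C4 at 2.40 Å at the transition state, and it carries a single imaginary frequency of 223i cm-1. For scale, I look at the finished ring, which has a C1-N7 distance of 1.38 Å at the product end of the path and an S2-C4 distance of 1.73 Å.

Distances alone leave the bonding open, so I turn to electrons. The bond orders are of Wiberg's kind, in the IAO basis and the charges are IAO charges, at B3LYP-D3(BJ)/def2-SVP. The bond order of C1-N7 at the transition state, 0.15, is smaller than that of S2-C4, 0.32. C1-N7 has made 11% of its change in bond order at the transition state, and S2-C4 has made 23% of its change in bond order. What about the two bonds drawn triple? Here I read a C1-N6 bond order of 2.34 and an N7-C4 bond order of 2.60.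

Where on the path does this point lie? The two forming bonds have made 17% of their change in bond order on average, and this is an early transition state.

Which way does charge flow? Partner A has given up 0.27 e of charge at the transition state, and partner B has taken up 0.27 e of charge at the transition state. I check this on the end atom of the chain, setting S2 with a charge of -0.10 e at the reactant end of the path beside S2 with a charge of 0.07 e at the transition state.

Now I need the height of the climb. Energies are given in free energy (harmonic, 1 M) at ωB97M-V/def2-TZVP//B3LYP-D3(BJ)/def2-SVP in the gas phase and a barrier is counted from the complex of the two partners, unless something else is named. The calculation gives a barrier that comes to 6.0 kcal/mol in free energy (harmonic, 1 M) above the complex of the two partners at ωB97M-V/def2-TZVP//B3LYP-D3(BJ)/def2-SVP in the gas phase.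

Does a polar continuum change that picture? Going from the gas phase to the SMD (solvation model based on density) continuum model of acetonitrile at B3LYP-D3(BJ)/def2-SVP, in electronic energy, moves the barrier, counted from the complex of the two partners, by 0.4 kcal/mol: the two values count as about the same.

One question remains, and that is the end of the step. The path closes with a -53.4 kcal/mol reaction energy in free energy (harmonic, 1 M) between the minima at the two ends of the path at ωB97M-V/def2-TZVP//B3LYP-D3(BJ)/def2-SVP in the gas phase.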